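A: Start at the reactant end of the path, where all the bonds stand as drawn in `CNC(=O)[C@H]1C[C@H:1]2[CH:2]=[CH:7][C@@H:6]1[C:5](=O)[O:8]2`. Written out, the step is `CNC(=O)[C@H]1C[C@H:1]2[CH:2]=[CH:7][C@@H:6]1[C:5](=O)[O:8]2>>O=[C:5]=[O:8].CNC(=O)[C@H]1C[CH:1]=[CH:2][CH:7]=[CH:6]1`. As drawn, from left to right, this step is a retro-Diels-Alder loss of carbon dioxide from the bicyclic adduct of a 2-pyrone and an alkene.

B: Read the skeleton for me. Which atoms hold the rings together?

A: C1 and C6 are the bridgeheads. Three bridges of two atoms each join them: C2 and C7, drawn with a double bond between them; C5 and O8, the ester link, with a carbonyl oxygen on C5; and a saturated bridge. In that third bridge the methylene is bonded to C1, and the carbon with the methylamide group is bonded to C6. Each ring of the bicycle has six atoms.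

B: What has to change on the way to the two products?

A: Two bonds break, C6-C5 and C1-O8. C5 and O8 end up in carbon dioxide, `O=[C:5]=[O:8]`, and the remaining ring is `CNC(=O)[C@@H]1[CH:6]=[CH:7][CH:2]=[CH:1]C1`. In that ring C6-C7 rises to a double bond, C2-C1 rises to a double bond, and C7-C2 drops to a single bond. In carbon dioxide O8-C5 rises to a double bond.

B: On what footing do we count energies and bond orders?

A: The level here is B3LYP-D3(BJ)/def2-SVP in the gas phase and the kind of energy electronic energy, save where another is named; a barrier is measured from the minimum at the reactant end of the path. By bond order is meant the Wiberg bond order in the IAO basis, by charge the IAO charge.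

B: Then take C6-C5 and C1-O8 on the climb.

A: 24% into the stretch of the path in which the bonds change, the electronic energy at B3LYP-D3(BJ)/def2-SVP in the gas phase stands at 20.8 kcal/mol above the minimum at the reactant end of the path; C6-C5 is 1.57 Å long (bond order 0.87), C1-O8 is 1.91 Å long (0.61).

B: Do C6-C5 and C1-O8 change together, or one after the other?

A: Along the path C6-C5 lags behind C1-O8.

B: At what point does each of the two reach the middle of its change?

A: C1-O8 reaches half of its change at 38% of the stretch of the path in which the bonds change, and C6-C5 reaches half of its change at 61% of that stretch.

B: Where does the transition state lie?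

A: 52% of that stretch lies before the transition state.

B: How high does it stand?

A: The climb is a barrier of 30.4 kcal/mol above the minimum at the reactant end of the path, in electronic energy at B3LYP-D3(BJ)/def2-SVP in the gas phase. Beside it stands a barrier of 37.3 kcal/mol above the minimum at the reactant end of the path, in electronic energy at ωB97M-V/def2-TZVP//B3LYP-D3(BJ)/def2-SVP in the gas phase.

B: Early or late, then?

A: Early or late is judged here by the bond orders: on average the two breaking bonds have come 54% of their way at the transition state (early under 40%, late over 60%), which makes it central; the place on the way, in per cent of the stretch, is a second measure. The path has a single stage.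

B: Now the stretch beyond the transition state. Take C6-C5 and C1-O8 once more.

A: 77% into the stretch of the path in which the bonds change, the electronic energy at B3LYP-D3(BJ)/def2-SVP in the gas phase stands at 22.7 kcal/mol above the minimum at the reactant end of the path; C6-C5 is 2.08 Å long (bond order 0.25), C1-O8 is 2.40 Å long (0.06). From the point at 77% of that stretch the energy has 30.7 kcal/mol yet to fall to the minimum at the product end of the path. The calculation gives a -8.0 kcal/mol reaction energy between the minima at the two ends of the path, in electronic energy at B3LYP-D3(BJ)/def2-SVP in the gas phase.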